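`CC(n1nc(C)c2c1NC([C@@H](NC(=O)c1cc(C)ccc1)[C@@H:4]2[CH:7]1[CH2:3][CH2:6][CH2:2][CH2:1][CH2:5]1)=O)(C)C`

A pyrazole ring shares a carbon-carbon bond with a lactam ring, and these fused rings form the core of the molecule. A cyclohexane ring hangs from the lactam through the single bond C4-C7, and a methylbenzene ring sits at the end of an amide on the lactam carbon next to C4. The pyrazole carries a methyl group on carbon and a tertiary butyl group on nitrogen.

`CC(n1nc(C)c2c1NC([C@@H](NC(=O)c1cc(C)ccc1)[C@@H:4]2[CH:7]1[CH2:3][CH2:6][CH2:2][CH2:1][CH2:5]1)=O)(C)C`

The moving part is the cyclohexane ring C7-C5-C1-C2-C6-C3, in which C7 alone bears a substituent. What happens here is a cyclohexane ring leaving its chair. The fused core, with its amide and methylbenzene ring, is attached to this ring through C4. Energies and geometries were produced by OrbMol v2 (a neural network potential).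

The forecaster took unsubstituted cyclohexane as the baseline, reasoning that this was a plain saturated ring with a single substituent. The forecaster pictured the way out of the chair as passing over a half-chair-like crest, where several torsions around the ring stood nearly eclipsed at once, and judged that the twist-boat beyond it kept some eclipsing and some cross-ring crowding. C4 was seen as a large branched carbon, flanked by the amide-bearing stereocentre and the fused pyrazole with its methyl group, and its rotamer about the C4-C7 bond seemed tightly constrained even without any axial penalty. Flattening near C7 was thought likely to squeeze the gauche contacts between C5 or C3 and the groups on C4, lifting the crest slightly. Yet the forecaster reasoned that the ring could pucker away from C7 and that the twist-boat offered a roomy, near-equatorial isoclinal site, which kept the penalty small. Attractive contact between the ring and the pyrazole methyl or the amide was allowed to offset part of the strain. The forecaster therefore settled on a barrier and an end point each slightly above the parent values.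

C4 on C7 is equatorial in the starting chair. The ring starts as a chair and ends as a twist-boat. The ring's puckering amplitude reads 0.61 Å in the transition structure, against 0.59 Å in the chair and 0.80 Å in the twist-boat. How much energy does the ring need to leave its chair? Barriers start from the starting minimum, as gas-phase electronic energy. The computation shows a barrier of 11.2 kcal/mol. The barrier comes from one initial conformer. The step ends 5.7 kcal/mol above its start. The twist-boat then faces a return barrier of 5.5 kcal/mol. The potential was built to copy ωB97M-V/def2-TZVPD. Set against these calculated values, the forecast earns two verdicts. The forecast of 10.8 kcal/mol for the barrier turned out 0.4 kcal/mol too low. The guess of 5.8 kcal/mol for the end minus the start proved 0.1 kcal/mol too high. The calculated path covers this single passage from the starting chair to the twist-boat. Other ways out of this chair, and the other chair, were not computed.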